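`C[S:9][O:8][CH2:1][C:4]#[C:6]c1ccc(Br)cc1`

Notes to self on the sulfenate step. Start with the drawing. S9 carries a methyl group and is bonded to O8. O8 sits on the methylene carbon C1, C1 is joined to the alkyne carbon C4, and the other alkyne carbon, C6, bears the para-bromophenyl ring. Reaction as drawn: `C[S:9][O:8][CH2:1][C:4]#[C:6]c1ccc(Br)cc1>>C[S@@:9](=[O:8])[C:6](c1ccc(Br)cc1)=[C:4]=[CH2:1]`.

As drawn, from left to right, this step is a [2,3]-sigmatropic rearrangement of a propargylic sulfenate to an allenyl sulfoxide.

Reading the two ends against each other: C6-S9 forms and C1-O8 breaks. C4-C1 rises to a double bond, O8-S9 rises to a double bond, and C6-C4 goes from triple to double. At the transition state the reacting atoms S9, O8, C1, C4 and C6 form a ring of five atoms.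

How high should the climb be from the structures alone? The forecaster reasoned that the linear chain would have to bend before sulfur could reach C6. It thought that bending would cost energy. It argued that the large soft sulfur with its high-lying lone pair should pay that back. The forecaster expected the bromophenyl ring on C6 to spread developing carbanionic character. The forecaster thought the small methyl group on sulfur would add no resistance. The forecaster inferred a figure for the barrier from these points.

For the energy of the step, the forecaster reasoned that weak sulfur-oxygen and carbon-oxygen single bonds would be traded for a strong sulfur-oxygen double bond and a sulfur-carbon bond. It expected the allene to take some energy back from that trade. It thought conjugation with the aryl ring and the sulfoxide group would compensate in part. The forecaster concluded that the step should run clearly downhill.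

Time for energies: what follows is electronic energy at ωB97M-V/def2-TZVP on geometries from B3LYP-D3(BJ)/def2-SVP in the gas phase, with each barrier counted from the reactant at its lowest located minimum, wherever nothing else is named. For the saddle point the calculation has a barrier that comes to 22.3 kcal/mol in electronic energy above the reactant at its lowest located minimum at ωB97M-V/def2-TZVP//B3LYP-D3(BJ)/def2-SVP in the gas phase. The blind forecast of 20.0 kcal/mol for the barrier in electronic energy above the reactant at its lowest located minimum at ωB97M-V/def2-TZVP//B3LYP-D3(BJ)/def2-SVP in the gas phase came out 2.3 kcal/mol too low.

Where does the count start? A second zero is on offer, and from there comes a barrier that comes to 22.3 kcal/mol in electronic energy above the minimum at the reactant end of the path at ωB97M-V/def2-TZVP//B3LYP-D3(BJ)/def2-SVP in the gas phase.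

Next question: what does the level of theory do to the climb? On the geometries optimised at B3LYP-D3(BJ)/def2-SVP, the saddle point's and those of the minima on both sides, the barrier in electronic energy above the reactant at its lowest located minimum in the gas phase comes to 21.6 kcal/mol at B3LYP-D3(BJ)/def2-SVP, 16.1 kcal/mol at B3LYP-D3(BJ)/def2-TZVP, 24.5 kcal/mol at M06-2X/def2-TZVP, 16.8 kcal/mol at PBE0-D3(BJ)/def2-TZVP and 22.3 kcal/mol at ωB97M-V/def2-TZVP. Taking the geometry's own level as reference, from B3LYP-D3(BJ)/def2-SVP to B3LYP-D3(BJ)/def2-TZVP//B3LYP-D3(BJ)/def2-SVP the barrier, counted from the reactant at its lowest located minimum, falls by 5.5 kcal/mol; both barriers are in electronic energy in the gas phase. Staying with that reference, from B3LYP-D3(BJ)/def2-SVP to PBE0-D3(BJ)/def2-TZVP//B3LYP-D3(BJ)/def2-SVP the barrier, counted from the reactant at its lowest located minimum, falls by 4.8 kcal/mol; both barriers are in electronic energy in the gas phase. And for the remaining functional, from B3LYP-D3(BJ)/def2-SVP to M06-2X/def2-TZVP//B3LYP-D3(BJ)/def2-SVP the barrier, counted from the reactant at its lowest located minimum, rises by 2.9 kcal/mol; both barriers are in electronic energy in the gas phase.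

Now where the step leads. The path closes with a reaction energy that comes to 7.6 kcal/mol in electronic energy between the minima at the two ends of the path at B3LYP-D3(BJ)/def2-SVP in the gas phase. It also carries a reaction energy that comes to -1.7 kcal/mol in electronic energy between the minima at the two ends of the path at ωB97M-V/def2-TZVP//B3LYP-D3(BJ)/def2-SVP in the gas phase. The calculation adds a reaction energy that comes to -2.5 kcal/mol in electronic energy between the reactant and the product, each at its lowest located minimum at ωB97M-V/def2-TZVP//B3LYP-D3(BJ)/def2-SVP in the gas phase. The blind forecast of -17.0 kcal/mol for the reaction energy in electronic energy between the reactant and the product, each at its lowest located minimum at ωB97M-V/def2-TZVP//B3LYP-D3(BJ)/def2-SVP in the gas phase came out 14.5 kcal/mol too low.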